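`CC(C)[C:2]#[N+:3][O-:5].C[CH:1]=[S:7]`

Two new bonds have to be made in this step, C2-S7 and O5-C1, and the drawing marks no bond as broken outright. The reaction as drawn is `CC(C)[C:2]#[N+:3][O-:5].C[CH:1]=[S:7]>>CC(C)[C:2]1=[N:3][O:5][C@@H:1](C)[S:7]1`.

The step drawn here, read from left to right, is a 1,3-dipolar cycloaddition of a nitrile oxide to a thiocarbonyl group.

Read the left side atom by atom. In the nitrile oxide `CC(C)[C:2]#[N+:3][O-:5]`, C2 carries the isopropyl group and is joined by a triple bond to N3. N3 bears the formal positive charge and is joined to O5, which bears the formal negative charge. In the thiocarbonyl compound `C[CH:1]=[S:7]`, C1 carries a methyl group and one hydrogen and is joined by a double bond to S7.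

On the right side, `CC(C)[C:2]1=[N:3][O:5][C@@H:1](C)[S:7]1`, these five atoms make up one ring: C2 is joined to N3 and S7, N3 to O5, O5 to C1, and C1 to S7. C2-N3 is drawn there as a double bond, and S7-C1 drops to a single bond. The formal charges on N3 and O5 are gone. C1 now carries four different groups: hydrogen, methyl, O5 and S7. The isopropyl group on C2 and the methyl group on C1 take no part in the bonds that change.

The drawing leaves open how high the barrier is and where the transition state lies. The bonds to watch are C2-S7 and O5-C1. Two conventions hold from here on. Unless the sentence names something else, read every energy as electronic energy at B3LYP-D3(BJ)/def2-SVP in the gas phase and every barrier as measured from the complex of the two partners. Also, by bond order is meant the Wiberg bond order in the IAO basis, by charge the IAO charge.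

How far apart do C2 and S7 stand, and O5 and C1? Once 2% of the stretch of the path in which the bonds change lies behind, the electronic energy at B3LYP-D3(BJ)/def2-SVP in the gas phase has come to 2.5 kcal/mol above the complex of the two partners; C2-S7 measures 2.86 Å (bond order 0.05), O5-C1 measures 2.63 Å (0.07).

How high is the barrier? The calculation finds a barrier of 6.0 kcal/mol at B3LYP-D3(BJ)/def2-SVP in the gas phase, in electronic energy, above the complex of the two partners. Beside it stands a barrier of 7.3 kcal/mol at ωB97M-V/def2-TZVP//B3LYP-D3(BJ)/def2-SVP in the gas phase, in electronic energy, above the complex of the two partners.

Where on the way does the transition state lie? The transition state is reached at 37% of the stretch of the path in which the bonds change.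

How far have the bond changes come at that point? Judged by how far the bond changes have come at the transition state, 24% on average (under 40% early, over 60% late), the transition state is early; the per cent of the stretch says where it lies on the way, which is another measure. The path runs in one stage.

And past the transition state, what lengths and bond orders do C2-S7 and O5-C1 have? Once 76% of the stretch of the path in which the bonds change lies behind, the electronic energy at B3LYP-D3(BJ)/def2-SVP in the gas phase has come to 11.7 kcal/mol below the complex of the two partners; C2-S7 measures 2.09 Å (bond order 0.78), O5-C1 measures 1.76 Å (0.71).

The point at 76% of that stretch is not the path's end: its energy stands 23.0 kcal/mol above the minimum at the product end of the path. The step carries a -34.7 kcal/mol reaction energy at B3LYP-D3(BJ)/def2-SVP in the gas phase, in electronic energy, between the minima at the two ends of the path. With the geometries unchanged, a better level, ωB97M-V/def2-TZVP, gives this step a reaction energy of -43.2 kcal/mol.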